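`FC(F)[C:3](COC/[CH:2]=[CH:7]/[CH:9]=[CH2:1])=[CH2:8]`

A difluoromethyl group sits on C3, the inner carbon of an alkene whose other end, C8, is a methylene end. C3 also carries a methylene group, and a chain through an ether oxygen and a second methylene group links it to C2, which opens the diene C2, C7, C9, C1; C1 is again a methylene end. The step as drawn is `FC(F)[C:3](COC/[CH:2]=[CH:7]/[CH:9]=[CH2:1])=[CH2:8]>>FC(F)[C@@:3]12COC[C@@H:2]1[CH:7]=[CH:9][CH2:1][CH2:8]2`. The step drawn here, read from left to right, is an intramolecular Diels-Alder reaction. The new bonds are C1-C8 and C2-C3. C9-C7 rises to a double bond, while C1-C9, C7-C2 and C8-C3 each drops to a single bond. The product holds a six-membered carbocycle fused to a five-membered ring containing the oxygen, and the ring fusion at the saddle point is cis.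

How high is the barrier of this step, and how much does that number depend on the kind of energy, the level of theory and the medium? What follows is electronic energy at ωB97M-V/def2-TZVP on geometries from B3LYP-D3(BJ)/def2-SVP in the gas phase, with each barrier counted from the reactant at its lowest located minimum, wherever nothing else is named. On this footing the step has a barrier of 24.1 kcal/mol in electronic energy above the reactant at its lowest located minimum at ωB97M-V/def2-TZVP//B3LYP-D3(BJ)/def2-SVP in the gas phase. With zero-point energy included, the calculation gives a barrier of 25.0 kcal/mol in electronic energy with zero-point energy above the reactant at its lowest located minimum at ωB97M-V/def2-TZVP//B3LYP-D3(BJ)/def2-SVP in the gas phase. Enthalpy brings a barrier of 23.7 kcal/mol in enthalpy above the reactant at its lowest located minimum at ωB97M-V/def2-TZVP//B3LYP-D3(BJ)/def2-SVP in the gas phase.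

The free energy of activation is the difference in Gibbs free energy between the transition state and the reactant, the quantity that enters the rate constant of the step. The harmonic treatment gives a barrier of 28.4 kcal/mol in free energy (harmonic, 1 atm) above the reactant at its lowest located minimum at ωB97M-V/def2-TZVP//B3LYP-D3(BJ)/def2-SVP in the gas phase. With the other standard state comes a barrier of 28.4 kcal/mol in free energy (harmonic, 1 M) above the reactant at its lowest located minimum at ωB97M-V/def2-TZVP//B3LYP-D3(BJ)/def2-SVP in the gas phase. The treatment of low modes brings a barrier of 27.2 kcal/mol in free energy (low modes after Grimme, 1 atm) above the reactant at its lowest located minimum at ωB97M-V/def2-TZVP//B3LYP-D3(BJ)/def2-SVP in the gas phase. Its counterpart for the other standard state is a barrier of 27.2 kcal/mol in free energy (low modes after Grimme, 1 M) above the reactant at its lowest located minimum at ωB97M-V/def2-TZVP//B3LYP-D3(BJ)/def2-SVP in the gas phase.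

The same geometries can also carry other levels. The barrier in electronic energy above the reactant at its lowest located minimum in the gas phase, always with the saddle point and the minima on both sides as optimised at B3LYP-D3(BJ)/def2-SVP, comes to 19.2 kcal/mol at B3LYP-D3(BJ)/def2-SVP, 21.9 kcal/mol at B3LYP-D3(BJ)/def2-TZVP, 25.4 kcal/mol at ωB97X-D/def2-TZVP and 24.1 kcal/mol at ωB97M-V/def2-TZVP. Taken one at a time, in electronic energy in the gas phase, the change from B3LYP-D3(BJ)/def2-SVP to B3LYP-D3(BJ)/def2-TZVP//B3LYP-D3(BJ)/def2-SVP raises the barrier, counted from the reactant at its lowest located minimum, by 2.7 kcal/mol. Likewise, in electronic energy in the gas phase, the change from B3LYP-D3(BJ)/def2-SVP to ωB97X-D/def2-TZVP//B3LYP-D3(BJ)/def2-SVP raises the barrier, counted from the reactant at its lowest located minimum, by 6.2 kcal/mol.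

Continuum solvents come last. The barrier, counted from the reactant at its lowest located minimum, moves by 0.3 kcal/mol on the way from the gas phase into a conductor-like polarizable continuum model of toluene, at B3LYP-D3(BJ)/def2-SVP, in electronic energy: the two values count as about the same. The barrier, counted from the reactant at its lowest located minimum, moves by 0.0 kcal/mol on the way from the gas phase into the SMD (solvation model based on density) continuum model of toluene, at B3LYP-D3(BJ)/def2-SVP, in electronic energy: the two values count as about the same. The barrier, counted from the reactant at its lowest located minimum, moves by 0.6 kcal/mol on the way from the gas phase into a conductor-like polarizable continuum model of acetonitrile, at B3LYP-D3(BJ)/def2-SVP, in electronic energy: the two values count as about the same. The barrier, counted from the reactant at its lowest located minimum, moves by 0.2 kcal/mol on the way from the gas phase into the SMD (solvation model based on density) continuum model of acetonitrile, at B3LYP-D3(BJ)/def2-SVP, in electronic energy: the two values count as about the same.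

The path ends with a -41.0 kcal/mol reaction energy in electronic energy between the minima at the two ends of the path at B3LYP-D3(BJ)/def2-SVP in the gas phase. The calculation also finds a -44.7 kcal/mol reaction energy in electronic energy between the minima at the two ends of the path at ωB97M-V/def2-TZVP//B3LYP-D3(BJ)/def2-SVP in the gas phase.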